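The question is how high the barrier of this step is, and which number that word stands for. The reaction as drawn is `COC(=O)[C:3]1=[CH:2][CH:8]=[CH:5]C1.FC[CH:1]=[O:6]>>COC(=O)[C@:3]12C[C@H:5]([CH:8]=[CH:2]1)[C@@H:1](CF)[O:6]2`. The first partner has a ring of five atoms: C3, C2, C8, C5 and a methylene carbon, with double bonds between C2 and C3 and between C5 and C8. The ester group sits on C3, and C5 stands next to the methylene carbon. The second partner is an aldehyde: C1 is double-bonded to O6 and carries the fluoromethyl group. C5-C1 forms, and C3-O6 forms. C8-C2 rises to a double bond. C5-C8 drops to a single bond, C2-C3 drops to a single bond and C1-O6 drops to a single bond. As drawn, from left to right, this step is a hetero-Diels-Alder reaction of a diene with a heterodienophile. At this transition state the reacting atoms form a ring of six atoms, and its shape is exo, with the ester carbonyl group s-trans to the C2-C3 double bond.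

Which kind of energy is meant, and from which starting point is it counted? Unless the sentence names something else, read every energy as electronic energy at ωB97M-V/def2-TZVP on geometries from B3LYP-D3(BJ)/def2-SVP in the gas phase and every barrier as measured from the separated molecules. The calculation gives a barrier of 20.6 kcal/mol at ωB97M-V/def2-TZVP//B3LYP-D3(BJ)/def2-SVP in the gas phase, in electronic energy, above the separated molecules. The next rung of the ladder is a barrier of 23.2 kcal/mol at ωB97M-V/def2-TZVP//B3LYP-D3(BJ)/def2-SVP in the gas phase, in electronic energy with zero-point energy, above the separated molecules. Then comes a barrier of 22.2 kcal/mol at ωB97M-V/def2-TZVP//B3LYP-D3(BJ)/def2-SVP in the gas phase, in enthalpy, above the separated molecules. The ladder continues with a barrier of 36.7 kcal/mol at ωB97M-V/def2-TZVP//B3LYP-D3(BJ)/def2-SVP in the gas phase, in free energy (harmonic, 1 atm), above the separated molecules. The treatment of low modes after Grimme gives each vibration an entropy between that of a harmonic oscillator and that of a free rotor, closer to the rotor the softer the vibration, while zero-point energy and enthalpy stay harmonic. This treatment brings a barrier of 37.1 kcal/mol at ωB97M-V/def2-TZVP//B3LYP-D3(BJ)/def2-SVP in the gas phase, in free energy (low modes after Grimme, 1 atm), above the separated molecules. The standard state is the remaining setting, with a barrier of 34.8 kcal/mol at ωB97M-V/def2-TZVP//B3LYP-D3(BJ)/def2-SVP in the gas phase, in free energy (harmonic, 1 M), above the separated molecules and a barrier of 35.2 kcal/mol at ωB97M-V/def2-TZVP//B3LYP-D3(BJ)/def2-SVP in the gas phase, in free energy (low modes after Grimme, 1 M), above the separated molecules.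

Every count so far began at the separated molecules. What happens to the number when the count begins at the complex that the two partners form? This second starting point gives a barrier of 25.9 kcal/mol at ωB97M-V/def2-TZVP//B3LYP-D3(BJ)/def2-SVP in the gas phase, in electronic energy, above the complex of the two partners. The companion figure is a barrier of 29.5 kcal/mol at ωB97M-V/def2-TZVP//B3LYP-D3(BJ)/def2-SVP in the gas phase, in free energy (low modes after Grimme, 1 atm), above the complex of the two partners. How far apart do the two starting points lie in the double-zeta geometry calculation? Counted from the complex of the two partners the barrier in electronic energy at B3LYP-D3(BJ)/def2-SVP in the gas phase is 7.9 kcal/mol higher than counted from the separated molecules. Keep basis-set superposition in mind: with a double-zeta basis, partners that sit close use each other's basis functions, so the complex and the saddle point both come out a few kcal/mol too low relative to the separated molecules.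

Where does the step lead? The path has a reaction energy of 2.5 kcal/mol at B3LYP-D3(BJ)/def2-SVP in the gas phase, in electronic energy, between the minima at the two ends of the path. The step has a reaction energy of -3.8 kcal/mol at ωB97M-V/def2-TZVP//B3LYP-D3(BJ)/def2-SVP in the gas phase, in electronic energy, between the minima at the two ends of the path.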